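`C[CH2:9][OH:3].Fc1cccc(C[CH:7]=[O:5])c1>>C[CH:9]=[O:3].Fc1cccc(C[CH2:7][OH:5])c1`

`C[CH2:9][OH:3].C1COC(C[CH:7]=[O:5])O1>>C[CH:9]=[O:3].C1COC(C[CH2:7][OH:5])O1`

Taken from left to right as drawn, the one reaction is an uncatalysed transfer of two hydrogens from an alcohol to a carbonyl group and so is the other.

A single group separates the two structures: the 3-fluorophenyl member has a benzene ring bearing one fluorine, and the 1,3-dioxolan-2-yl member has in its place a five-membered ring of three carbons and two oxygens, attached through the carbon that lies between the two oxygens. In each member the left-hand side holds ethanol and an aldehyde, and the right-hand side holds acetaldehyde and a primary alcohol. The group belongs to the aldehyde and to the alcohol made from it; ethanol and acetaldehyde do not carry it. In both members the right-hand side has H9-C7 and H3-O5, which the left-hand side lacks, and H9-C9 and O3-H3 are gone. C9-O3 rises to a double bond, and C7-O5 drops to a single bond. The group stands on neither C7 nor O5. It is bonded to the methylene carbon next to C7, two bonds from C7, and it has that place on both sides: in the aldehyde, where C7 is the carbonyl carbon, and in the alcohol, where C7 bears the former H9 and O5.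

The four numbers rest on the structures optimised at B3LYP-D3(BJ)/def2-SVP, on which the harmonic frequencies are computed at the same level; only the kind of energy changes; level and medium stay B3LYP-D3(BJ)/def2-SVP and the gas phase; either member's reaction energy is a difference between the separate, relaxed molecules of the two sides: right-hand side less left-hand side; reaction energies are ranked with their signs, the more negative being the lower, and not ranked at 1.0 kcal/mol or less apart; the conditions behind a free energy are an ideal gas at 1 atm for each molecule, and 298.15 K.

The reaction energies in electronic energy are -3.0 kcal/mol (the 3-fluorophenyl member) and -4.6 kcal/mol (the 1,3-dioxolan-2-yl member); the two differ by 1.6 kcal/mol, with the 1,3-dioxolan-2-yl member the lower.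

For the reaction energy in free energy the calculation returns -2.2 kcal/mol for the 3-fluorophenyl member and -3.8 kcal/mol for the 1,3-dioxolan-2-yl member, so that the 1,3-dioxolan-2-yl member lies 1.6 kcal/mol lower.

Subtracting the 3-fluorophenyl member's reaction energy from the 1,3-dioxolan-2-yl member's gives the energy of a formal exchange: the 1,3-dioxolan-2-yl member's reaction forwards, the 3-fluorophenyl member's backwards.

The 3-fluorophenyl member's reaction energy shifts by +0.8 kcal/mol between electronic energy and free energy; the 1,3-dioxolan-2-yl member's shifts by +0.8 kcal/mol; the difference is -1.6 kcal/mol both times: unchanged to the tenth.

The count for this class covers 242 pairs built from 215 reactions: a reaction energy shifts by 0.9 kcal/mol in the median, a difference by 0.4 kcal/mol (sizes only); eight in ten differences change by 0.9 kcal/mol at most; for the 153 pairs that can be ranked in electronic energy, the ranking in free energy is the same in 142, reversed in none and too close to call in 11; that count includes this pair.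

For one more pair from the class, the difference in free energy can be put equal to the one in electronic energy, a rule that is off by 0.9 kcal/mol or less eight times out of ten; the ranking is kept in 142 of 153 ranked pairs; the 0.4 kcal/mol of a difference compares with 0.9 kcal/mol for a reaction energy on its own: at least double; agreement between the two settings is counted; the accuracy of the harmonic treatment is a separate matter.

In this pair the difference is the same to the tenth at both settings, within the rule's 0.9 kcal/mol; the ranking is the same both times: the 1,3-dioxolan-2-yl member lies lower in electronic energy and in free energy.

How often such an estimate holds was counted on some computed cases of the class; for further cases it may hold less often.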